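Start with what the drawing shows. In `Clc1cccc([C:1]#[CH:9])c1` the triple bond joins C1 and C9: C1 carries the benzene ring with its chlorine in the meta position, and C9 carries a hydrogen. In `Cl[B:2](Cl)[Cl:8]` boron, B2, carries three chlorines, and Cl8 is one of them. The reaction as drawn is `Clc1cccc([C:1]#[CH:9])c1.Cl[B:2](Cl)[Cl:8]>>Clc1cccc(/[C:1](=[CH:9]/[Cl:8])[B:2](Cl)Cl)c1`.

What has to change? C1-B2 forms, C9-Cl8 forms, and B2-Cl8 breaks. Which atom of the triple bond takes which partner? The drawing settles this: C1, the carbon with the ring, takes boron, and C9, the carbon with the hydrogen, takes Cl8.

The step drawn here, read from left to right, is a haloboration of an alkyne, boron and the halogen adding to one side over four centres.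

A sceptic now asks how high the barrier is, and at once has to ask what that word covers. Counted from where? With which method? In which surroundings? Each of these needs an answer of its own, and one saddle point may carry several correct figures.

What follows is electronic energy at ωB97M-V/def2-TZVP on geometries from B3LYP-D3(BJ)/def2-SVP in the gas phase, with each barrier counted from the separated molecules, wherever nothing else is named. On those terms the step carries a 20.2 kcal/mol barrier at ωB97M-V/def2-TZVP//B3LYP-D3(BJ)/def2-SVP in the gas phase, in electronic energy, above the separated molecules.

Is that the only possible count? The two partners also form a complex at the reactant end of the path, and that minimum is a starting point of its own. Counted from there, the saddle point stands at a 24.7 kcal/mol barrier at ωB97M-V/def2-TZVP//B3LYP-D3(BJ)/def2-SVP in the gas phase, in electronic energy, above the complex of the two partners.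

How far apart do the two zeros lie at the level that supplied the geometries? Counted from the complex of the two partners the barrier in electronic energy at B3LYP-D3(BJ)/def2-SVP in the gas phase is 6.7 kcal/mol higher than counted from the separated molecules. The depth of the complex is no sharp number here: in a double-zeta basis close partners borrow each other's basis functions, and that lowers both the complex and the transition state by a few kcal/mol against the separated molecules.

The next thing to test is the method. Keep the structures fixed and change the way their energies are obtained: what happens to the figure? Level after level on the same structures (the saddle point and the minima on both sides, from B3LYP-D3(BJ)/def2-SVP), the barrier in electronic energy above the separated molecules in the gas phase reads 16.2 kcal/mol at B3LYP-D3(BJ)/def2-SVP, 21.3 kcal/mol at ωB97X-D/6-311+G(d,p), 22.9 kcal/mol at ωB97X-D/def2-TZVP and 20.2 kcal/mol at ωB97M-V/def2-TZVP. Each entry can be held against the first one. Going from B3LYP-D3(BJ)/def2-SVP to ωB97X-D/6-311+G(d,p)//B3LYP-D3(BJ)/def2-SVP, in electronic energy in the gas phase, raises the barrier, counted from the separated molecules, by 5.1 kcal/mol. In the same way, going from B3LYP-D3(BJ)/def2-SVP to ωB97X-D/def2-TZVP//B3LYP-D3(BJ)/def2-SVP, in electronic energy in the gas phase, raises the barrier, counted from the separated molecules, by 6.7 kcal/mol.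

One condition is still untested. What does a surrounding continuum do to the count? Two solvents can be asked, each through two models. The barrier, counted from the separated molecules, falls by 3.6 kcal/mol on the way from the gas phase into a conductor-like polarizable continuum model of acetonitrile, at B3LYP-D3(BJ)/def2-SVP, in electronic energy; the barrier, counted from the separated molecules, falls by 3.7 kcal/mol on the way from the gas phase into the SMD (solvation model based on density) continuum model of acetonitrile, at B3LYP-D3(BJ)/def2-SVP, in electronic energy. The second solvent goes through the same test. The barrier, counted from the separated molecules, falls by 1.8 kcal/mol on the way from the gas phase into a conductor-like polarizable continuum model of toluene, at B3LYP-D3(BJ)/def2-SVP, in electronic energy; the barrier, counted from the separated molecules, falls by 1.2 kcal/mol on the way from the gas phase into the SMD (solvation model based on density) continuum model of toluene, at B3LYP-D3(BJ)/def2-SVP, in electronic energy.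

That leaves the far end of the path, and the question of where the step leads. The step shows a -11.4 kcal/mol reaction energy at B3LYP-D3(BJ)/def2-SVP in the gas phase, in electronic energy, between the minima at the two ends of the path. The path also has a -10.4 kcal/mol reaction energy at ωB97M-V/def2-TZVP//B3LYP-D3(BJ)/def2-SVP in the gas phase, in electronic energy, between the minima at the two ends of the path.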